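In `C=C[N:2]=[N+:7]=[N-:4].CO/[CH:6]=[CH:5]/C>>C=C[N:2]1[N:7]=[N:4][C@@H:5](C)[C@@H:6]1OC`, N2 of the azide carries a vinyl group, N7 is the central nitrogen and N4 is the terminal one. On the alkene, C6 carries a methoxy group and C5 carries a methyl group. Two bonds form, N2-C6 and N4-C5, and they close a five-membered ring of N2, N7, N4, C5 and C6. C6-C5 drops to a single bond, and so does N2-N7. As drawn, from left to right, this step is a 1,3-dipolar cycloaddition of an azide to an alkene.

The forecaster reasoned that the methoxy group on C6 would raise the filled orbital of the alkene. It reasoned that the vinyl group on N2 would keep the empty orbital of the azide low. It expected this match to bring the barrier down from that of a plain alkene. The forecaster reasoned that turning pi bonds into sigma bonds and closing the ring should make the step strongly downhill. It expected lost conjugation of the vinyl group to reduce that gain slightly, but that premise is mistaken: in the product the vinyl group stays conjugated, through the lone pair of N2.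

These are questions of height, and a height needs a convention. For what comes next, unless the sentence names something else, read every energy as electronic energy at ωB97M-V/def2-TZVP on geometries from B3LYP-D3(BJ)/def2-SVP in the gas phase and every barrier as measured from the separated molecules. The transition state, a ring of five reacting atoms, comes with a barrier of 20.3 kcal/mol at ωB97M-V/def2-TZVP//B3LYP-D3(BJ)/def2-SVP in the gas phase, in electronic energy, above the separated molecules. On the height of this climb, the blind forecast of 17.0 kcal/mol for the barrier in electronic energy above the separated molecules at ωB97M-V/def2-TZVP//B3LYP-D3(BJ)/def2-SVP in the gas phase lies 3.3 kcal/mol under the calculated value.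

The separated molecules are one starting point for the count. The minimum at the reactant end of the path offers a second one. The same saddle point also carries a barrier of 24.3 kcal/mol at ωB97M-V/def2-TZVP//B3LYP-D3(BJ)/def2-SVP in the gas phase, in electronic energy, above the complex of the two partners. The distance between the two zeros can be read as well at the level of the geometry. Counted from the complex of the two partners the barrier in electronic energy at B3LYP-D3(BJ)/def2-SVP in the gas phase is 5.6 kcal/mol higher than counted from the separated molecules. Keep basis-set superposition in mind: with a double-zeta basis, partners that sit close use each other's basis functions, so the complex and the saddle point both come out a few kcal/mol too low relative to the separated molecules.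

The next variable is the method, with the structures kept fixed. Level after level on the same structures (the saddle point and the minima on both sides, from B3LYP-D3(BJ)/def2-SVP), the barrier in electronic energy above the separated molecules in the gas phase reads 13.3 kcal/mol at B3LYP-D3(BJ)/def2-SVP, 17.0 kcal/mol at B3LYP-D3(BJ)/def2-TZVP, 13.4 kcal/mol at PBE0-D3(BJ)/def2-SVP and 20.3 kcal/mol at ωB97M-V/def2-TZVP. Set against the geometry's own level, the first of the other two entries gives a shift of its own: from B3LYP-D3(BJ)/def2-SVP to B3LYP-D3(BJ)/def2-TZVP//B3LYP-D3(BJ)/def2-SVP the barrier, counted from the separated molecules, rises by 3.7 kcal/mol; both barriers are in electronic energy in the gas phase. For the second entry, from B3LYP-D3(BJ)/def2-SVP to PBE0-D3(BJ)/def2-SVP//B3LYP-D3(BJ)/def2-SVP the barrier, counted from the separated molecules, moves by 0.1 kcal/mol: the two values count as about the same; both barriers are in electronic energy in the gas phase.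

The last variable is the medium, with two continuum models for each of two solvents. Going from the gas phase to a conductor-like polarizable continuum model of acetonitrile at B3LYP-D3(BJ)/def2-SVP, in electronic energy, moves the barrier, counted from the separated molecules, by 0.3 kcal/mol: the two values count as about the same. For the second model of that solvent, going from the gas phase to the SMD (solvation model based on density) continuum model of acetonitrile at B3LYP-D3(BJ)/def2-SVP, in electronic energy, lowers the barrier, counted from the separated molecules, by 1.6 kcal/mol. The other solvent comes next. Going from the gas phase to a conductor-like polarizable continuum model of toluene at B3LYP-D3(BJ)/def2-SVP, in electronic energy, moves the barrier, counted from the separated molecules, by 0.3 kcal/mol: the two values count as about the same. For its second model, going from the gas phase to the SMD (solvation model based on density) continuum model of toluene at B3LYP-D3(BJ)/def2-SVP, in electronic energy, lowers the barrier, counted from the separated molecules, by 1.5 kcal/mol.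

The path ends at the ring `C=CN1N=N[C@@H](C)[C@@H]1OC`. The calculation finds a reaction energy of -33.6 kcal/mol at ωB97M-V/def2-TZVP//B3LYP-D3(BJ)/def2-SVP in the gas phase, in electronic energy, between the separate, relaxed molecules of the two sides. The blind forecast of -32.0 kcal/mol for the reaction energy in electronic energy between the separate, relaxed molecules of the two sides at ωB97M-V/def2-TZVP//B3LYP-D3(BJ)/def2-SVP in the gas phase lies 1.6 kcal/mol over the calculated value and counts as a hit. The path has a reaction energy of -29.5 kcal/mol at ωB97M-V/def2-TZVP//B3LYP-D3(BJ)/def2-SVP in the gas phase, in electronic energy, between the minima at the two ends of the path. The geometry's own level gives a reaction energy of -23.6 kcal/mol at B3LYP-D3(BJ)/def2-SVP in the gas phase, in electronic energy, between the minima at the two ends of the path.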